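Let me start with what is drawn. `O=[C:3]=[CH:8]Cl` is a chloroketene: a chlorine and a hydrogen sit on C8, and C8 is double-bonded to C3, which carries the terminal oxygen. `COc1ccccc1[CH:9]=[O:6]` is an aldehyde. Its carbon, C9, is attached to a benzene ring, and a methoxy group sits on the neighbouring ring position. O6 is the aldehyde oxygen, double-bonded to C9. One form of the whole change is `O=[C:3]=[CH:8]Cl.COc1ccccc1[CH:9]=[O:6]>>COc1ccccc1[C@@H:9]1[C@@H:8](Cl)[C:3](=O)[O:6]1`.

Now I write down the bonds. C8-C9 forms. C3-O6 forms. C8-C3 drops to a single bond. C9-O6 drops to a single bond. The product is a four-membered lactone ring, with the chlorine on one ring carbon and the aryl group on the next. That gives me the fork. The bonds are the same on both paths, so only the relative stereochemistry separates them. One path is the trans lactone path and ends at `COc1ccccc1[C@H]1OC(=O)[C@@H]1Cl`. The other is the cis lactone path and ends at `COc1ccccc1[C@@H]1OC(=O)[C@@H]1Cl`.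

What would one expect from the structures alone? The forecaster pictured the aryl group on C9 sitting over the ketene framework. The forecaster reasoned that the aryl ring could lie parallel to the cumulene there. It thought that the developing positive charge on C9 would be stabilized by the electron-rich terminus. That arrangement would deliver the cis lactone, with the aryl group and the chlorine on the same side of the ring. The ortho methoxy group should make this inward orientation more attractive. The forecaster judged that the compact chlorine would cause no severe closeness. The trans lactone path should lose that interaction and gain little relief. The forecaster expected that the cis lactone path would have the lower barrier. It reasoned that the carbon-carbon bond would still be long at the moment of decision, so the margin should be modest.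

I need energies now. What follows is electronic energy at ωB97M-V/def2-TZVP on geometries from B3LYP-D3(BJ)/def2-SVP in the gas phase wherever nothing else is named, with each barrier counted from the separated molecules. The blind forecast that the cis lactone path would have the lower barrier does not hold: the barrier in electronic energy above the separated molecules at ωB97M-V/def2-TZVP//B3LYP-D3(BJ)/def2-SVP in the gas phase on the trans lactone path, 13.0 kcal/mol, is lower than that on the cis lactone path, 16.4 kcal/mol. As for the margin, the blind forecast of 1.5 kcal/mol for the gap by which the cis lactone path would lie below the other, both barriers taken in electronic energy above the separated molecules at ωB97M-V/def2-TZVP//B3LYP-D3(BJ)/def2-SVP in the gas phase, came out 4.9 kcal/mol too large.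

Next I follow each path to its saddle point. The bond orders are of Wiberg's kind, in the IAO basis and the charges are IAO charges, at B3LYP-D3(BJ)/def2-SVP. I take the trans lactone path and look at the two new bonds. The optimised structure has lengths of 2.60 Å for C8-C9 and 1.59 Å for C3-O6 at the transition state of the trans lactone path. At the transition state of the trans lactone path, C8-C9 is less advanced than C3-O6. I give the cis lactone path the same look. Its optimised structure has lengths of 2.54 Å for C8-C9 and 1.67 Å for C3-O6 at the transition state of the cis lactone path. C3-O6 is further along than C8-C9 at the transition state of the cis lactone path. The transition state is early in both paths.

I set the two saddle points side by side, one bond at a time. C8-C9 at the transition state of the trans lactone path, 2.60 Å, is longer than that bond at the transition state of the cis lactone path, 2.54 Å. C3-O6 at the transition state of the trans lactone path, 1.59 Å, is shorter than that bond at the transition state of the cis lactone path, 1.67 Å.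

Time to commit on the pair. The trans lactone path is favoured over the cis lactone path, of the paths computed. In numbers, the barrier in electronic energy above the separated molecules at ωB97M-V/def2-TZVP//B3LYP-D3(BJ)/def2-SVP in the gas phase of the cis lactone path lies 3.4 kcal/mol above that of the trans lactone path.

Do the two products differ in energy? I compare the two paths from end to end, and the reaction energy in electronic energy between the separate, relaxed molecules of the two sides at ωB97M-V/def2-TZVP//B3LYP-D3(BJ)/def2-SVP in the gas phase on the trans lactone path, -37.1 kcal/mol, and that on the cis lactone path, -37.0 kcal/mol, are about the same. One more pair of barriers belongs here. The barrier in electronic energy above the separated molecules at B3LYP-D3(BJ)/def2-SVP in the gas phase on the cis lactone path, 10.3 kcal/mol, is higher than that on the trans lactone path, 6.5 kcal/mol.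

Now I read the atoms at the two saddle points, one by one. Take C3. The charge on C3 at the transition state of the trans lactone path, 0.43 e, and that at the transition state of the cis lactone path, 0.43 e, are about the same. Then C9. The charge on C9 at the transition state of the trans lactone path, 0.18 e, is more negative than that at the transition state of the cis lactone path, 0.21 e. Then O6. The charge on O6 at the transition state of the cis lactone path, -0.37 e, is more negative than that at the transition state of the trans lactone path, -0.30 e.

Does the charge on O6 at the transition state go along with the barrier here?

In this pair the lower barrier in electronic energy above the separated molecules at ωB97M-V/def2-TZVP//B3LYP-D3(BJ)/def2-SVP in the gas phase goes with the less negative charge on O6 at the transition state.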